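Student: If one saddle point can be quoted as several barriers, which number is "the barrier" for this step?

Tutor: Begin with the drawing: `C[Si:7](C)(C)[CH2:6][C:2](c1c(F)c(F)c(F)c(F)c1F)=[O:3]>>C[Si:7](C)(C)[O:3][C:2](c1c(F)c(F)c(F)c(F)c1F)=[CH2:6]`. On the left, Si7 carries three methyl groups and stands on C6, the methylene carbon next to C2. C2 is the carbonyl carbon: it holds O3 through a double bond and also carries a benzene ring with five fluorine atoms. On the right, Si7 stands on O3, and C2 is joined to C6 by a double bond. Reading across, Si7-O3 forms and Si7-C6 breaks, C6-C2 rises to a double bond, and C2-O3 drops to a single bond.

The step drawn here, read from left to right, is a 1,3-shift of a silyl group from carbon to oxygen.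

So we have three questions. How high does the saddle point stand above the reactant? What happens to that height when the kind of energy, the level or the medium changes? Where does the step end?

For the first number, the level is ωB97M-V/def2-TZVP//B3LYP-D3(BJ)/def2-SVP in the gas phase and the energies are given in electronic energy, unless something else is named; a barrier is counted from the reactant at its lowest located minimum. On that footing the step has a barrier of 32.2 kcal/mol in electronic energy above the reactant at its lowest located minimum at ωB97M-V/def2-TZVP//B3LYP-D3(BJ)/def2-SVP in the gas phase.

Now walk through the kinds of energy. Next comes a barrier of 31.0 kcal/mol in electronic energy with zero-point energy above the reactant at its lowest located minimum at ωB97M-V/def2-TZVP//B3LYP-D3(BJ)/def2-SVP in the gas phase. Enthalpy brings a barrier of 30.7 kcal/mol in enthalpy above the reactant at its lowest located minimum at ωB97M-V/def2-TZVP//B3LYP-D3(BJ)/def2-SVP in the gas phase. The free energy gives a barrier of 31.7 kcal/mol in free energy (harmonic, 1 atm) above the reactant at its lowest located minimum at ωB97M-V/def2-TZVP//B3LYP-D3(BJ)/def2-SVP in the gas phase.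

The treatment of low modes after Grimme gives each vibration an entropy between that of a harmonic oscillator and that of a free rotor, nearer the rotor the softer the vibration, while zero-point energy and enthalpy stay harmonic. That treatment gives a barrier of 31.5 kcal/mol in free energy (low modes after Grimme, 1 atm) above the reactant at its lowest located minimum at ωB97M-V/def2-TZVP//B3LYP-D3(BJ)/def2-SVP in the gas phase. Changing the standard state leaves us with a barrier of 31.7 kcal/mol in free energy (harmonic, 1 M) above the reactant at its lowest located minimum at ωB97M-V/def2-TZVP//B3LYP-D3(BJ)/def2-SVP in the gas phase. With the Grimme treatment in that standard state, the step has a barrier of 31.5 kcal/mol in free energy (low modes after Grimme, 1 M) above the reactant at its lowest located minimum at ωB97M-V/def2-TZVP//B3LYP-D3(BJ)/def2-SVP in the gas phase.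

Now keep the geometries and change the level. On the geometries optimised at B3LYP-D3(BJ)/def2-SVP, the saddle point's and those of the minima on both sides, the barrier in electronic energy above the reactant at its lowest located minimum in the gas phase comes to 35.4 kcal/mol at B3LYP-D3(BJ)/def2-SVP, 33.6 kcal/mol at B3LYP/6-31G(d), 38.7 kcal/mol at ωB97X-D/6-311+G(d,p) and 32.2 kcal/mol at ωB97M-V/def2-TZVP. Each shift is counted from the level of the geometry itself. Going from B3LYP-D3(BJ)/def2-SVP to B3LYP/6-31G(d)//B3LYP-D3(BJ)/def2-SVP, in electronic energy in the gas phase, lowers the barrier, counted from the reactant at its lowest located minimum, by 1.8 kcal/mol. Going from B3LYP-D3(BJ)/def2-SVP to ωB97X-D/6-311+G(d,p)//B3LYP-D3(BJ)/def2-SVP, in electronic energy in the gas phase, raises the barrier, counted from the reactant at its lowest located minimum, by 3.3 kcal/mol.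

Last come continuum models of two solvents. Going from the gas phase to a conductor-like polarizable continuum model of acetonitrile at B3LYP-D3(BJ)/def2-SVP, in electronic energy, raises the barrier, counted from the reactant at its lowest located minimum, by 1.3 kcal/mol. For the second model of that solvent, going from the gas phase to the SMD (solvation model based on density) continuum model of acetonitrile at B3LYP-D3(BJ)/def2-SVP, in electronic energy, moves the barrier, counted from the reactant at its lowest located minimum, by 0.9 kcal/mol, which counts as about the same. The other solvent comes next, and again with both models. Going from the gas phase to a conductor-like polarizable continuum model of toluene at B3LYP-D3(BJ)/def2-SVP, in electronic energy, moves the barrier, counted from the reactant at its lowest located minimum, by 0.7 kcal/mol, which counts as about the same. With its second model, going from the gas phase to the SMD (solvation model based on density) continuum model of toluene at B3LYP-D3(BJ)/def2-SVP, in electronic energy, moves the barrier, counted from the reactant at its lowest located minimum, by 0.5 kcal/mol, which counts as about the same.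

That leaves the end of the path. The step ends with a reaction energy of -10.3 kcal/mol in electronic energy between the minima at the two ends of the path at ωB97M-V/def2-TZVP//B3LYP-D3(BJ)/def2-SVP in the gas phase. It shows a reaction energy of -8.7 kcal/mol in electronic energy between the minima at the two ends of the path at B3LYP-D3(BJ)/def2-SVP in the gas phase.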